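Notes to self on `[O:4]=[CH2:3].O=[C:8]([NH2:6])[CH3:5]>>[OH:4][CH2:3][CH3:5].O=[C:8]=[NH:6]`. What the drawings show: `[CH2:3]=[O:4]` is a bare carbonyl, C3 carrying two hydrogens and doubly bonded to O4. `[CH3:5][C:8]([NH2:6])=O` has the carbonyl carbon C8 in the middle, with the methyl carbon C5 on one side, N6 on the other, and an oxygen that takes no part in the bond changes. H6 is one of the two hydrogens on N6. The products are `CCO` and `N=C=O`.

Bookkeeping between reactants and products. C3-C5 forms, which puts the methyl group on the former carbonyl carbon. O4-H6 forms, which makes the hydroxyl group. C5-C8 breaks and H6-N6 breaks. C3-O4 drops to a single bond, and N6-C8 rises to a double bond. Going round the atoms C3, O4, H6, N6, C8, C5 closes a ring of six, so every reacting atom sits in one cycle at the saddle point.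

What would one guess from the structures alone? The forecaster reasoned that a saturated methyl carbon has nothing to ease its transfer between two carbons. It would have to sit partly bonded to both partners and carry negative charge. The forecaster judged the hydrogen transfer from nitrogen to oxygen to give only weak relief, and it thought the two sides should be close in energy. From this the forecaster expected a barrier above those of ordinary pericyclic steps. On geometry, both partial carbon-carbon bonds were expected to be long and alike. The forecaster argued that the amide carbon should be stabilised as the methyl departs, while it thought that addition to the aldehyde carbon would wait on protonation of the oxygen. So the breaking carbon-carbon bond was expected to be further along than the forming one, and the forming one was guessed to be the longer of the two.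

Now the saddle point itself. The calculation gives lengths of 2.04 Å for C3-C5 and 1.19 Å for O4-H6 and 2.03 Å for C5-C8 and 1.29 Å for H6-N6 at the transition state. On the forming carbon-carbon contact: the forecast of 2.15 Å for C3-C5 is 0.11 Å longer than the calculated value and counts as a hit. On the breaking one: the forecast of 2.05 Å for C5-C8 is 0.02 Å longer than the calculated value and counts as a hit.

How far has each bond come? A word on definitions beforehand: the bond orders are of Wiberg's kind, in the IAO basis and the charges are IAO charges, at B3LYP-D3(BJ)/def2-SVP on the data set's geometries. For the methyl transfer the calculation has it that C3-C5 has made 48% of its change in bond order at the transition state, and C5-C8 has made 57% of its change in bond order. For the hydrogen transfer, O4-H6 has made 50% of its change in bond order, and H6-N6 has made 51% of its change in bond order. Comparing one bond from each transfer: H6-N6 and C3-C5 are about equally far along at the transition state. On the two carbon-carbon bonds: the blind forecast that C5-C8 would be further along than C3-C5 at the transition state has the numbers leaning its way: they put C5-C8 ahead, though not by enough on every measure for a firm call. Over the whole ring the calculation gives a synchronicity of 0.97 at the transition state, and this is a central transition state.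

Does the methyl carbon carry the charge at the saddle point? The calculation puts -0.52 e on C5 at the transition state, flanked by 0.48 e on C8 and 0.08 e on C3. The two bonds that only change order are worth a look as well: the calculation finds N6-C8 with a bond order of 1.53 and C3-O4 with a bond order of 1.38.

Energies. Convention for these notes: barriers are counted from the separate reactants, each as the data set optimised it on its own; unless something else is named they are given in electronic energy, in the gas phase, at B3LYP-D3/TZVP. The saddle point and the energies, at B3LYP-D3/TZVP, come from the RGD1 data set, which assigned the saddle point to this reaction with a trained classifier and reports no path followed from it at a DFT level; ours, on the data set's geometries, are the bond orders and charges, at B3LYP-D3(BJ)/def2-SVP. The calculation gives a barrier of 66.5 kcal/mol in electronic energy at B3LYP-D3/TZVP in the gas phase (above the separate reactants, each as the data set optimised it on its own). On the height of the barrier: the blind forecast of 65.0 kcal/mol for the barrier in electronic energy at B3LYP-D3/TZVP in the gas phase (above the separate reactants, each as the data set optimised it on its own) lies 1.5 kcal/mol under the calculated value and counts as a hit. How do the two sides compare? The calculation gives a -1.4 kcal/mol reaction energy in electronic energy at B3LYP-D3/TZVP in the gas phase (between the molecules of the two sides, each as the data set optimised it on its own). For the way back, ethanol plus the isocyanic acid fragment, it gives a reverse barrier of 67.9 kcal/mol in electronic energy at B3LYP-D3/TZVP in the gas phase (above the separate products, each as the data set optimised it on its own).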